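The forecaster thought first of a shift around six carbons. I write down what I can see for myself. The reactant is `c1cc([C@@H:9]([CH2:7][CH:4]=[CH2:2])[CH:5]=[CH2:6])co1`. The product is `c1cc(/[CH:9]=[CH:5]\[CH2:6][CH2:2][CH:4]=[CH2:7])co1`. The chain runs C2, C4, C7, C9, C5, C6. C7-C9 breaks. C2-C6 forms. C2-C4 drops to a single bond, and C4-C7 rises to a double bond. C5-C6 drops to a single bond, and C9-C5 rises to a double bond. The furan ring hangs on C9. The reacting atoms close a ring of six at the saddle point, and its shape is a boat.

Now the forecaster's chain of thought. The forecaster pictured two three-carbon fragments joined at both ends. It reasoned that the furyl group on C9 would spread out the radical character that builds up as the old bond lets go. The forecaster concluded that the breaking bond should therefore stretch a long way. It expected the forming bond to stay long as well, though somewhat shorter than the breaking one.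

Next the energy side of that reasoning. The forecaster argued that the boat would cost extra, since the filled orbitals of the two fragments should repel each other there. It thought that the ring substituent would take some of that cost back. Balancing the two, the forecaster guessed a barrier between those pulls. The forecaster reasoned that the product should gain from having its new double bond next to the ring. It expected energy to be released for that reason. From that release and the long forming bond it inferred that the transition state would lie on the reactant side.

I go on to the calculation. I start with geometry. At its start the old link appears as C7-C9 measuring 1.55 Å at the reactant end of the path. At the saddle point I find C7-C9 measuring 2.32 Å at the transition state. On that distance, the forecast of 2.30 Å for C7-C9 is 0.02 Å shorter than the calculated value and counts as a hit. Then the new contact, which is C2-C6 measuring 2.36 Å. The forecast of 2.20 Å for C2-C6 is 0.16 Å shorter than the calculated value. Side by side, C7-C9 at the transition state, 2.32 Å, is shorter than C2-C6, 2.36 Å.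

Now the climb. One convention before any energy: energies are given in electronic energy at ωB97X-D/def2-SVP//B3LYP-D3(BJ)/def2-SVP in the gas phase, unless something else is named, and a barrier is counted from the minimum at the reactant end of the path. The computed path has a barrier of 46.3 kcal/mol in electronic energy above the minimum at the reactant end of the path at ωB97X-D/def2-SVP//B3LYP-D3(BJ)/def2-SVP in the gas phase. For this height, the blind forecast of 37.0 kcal/mol for the barrier in electronic energy above the minimum at the reactant end of the path at ωB97X-D/def2-SVP//B3LYP-D3(BJ)/def2-SVP in the gas phase lies 9.3 kcal/mol under the calculated value. The two ends differ by a -4.0 kcal/mol reaction energy in electronic energy between the minima at the two ends of the path at ωB97X-D/def2-SVP//B3LYP-D3(BJ)/def2-SVP in the gas phase.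

How far along are the bonds at the top? A word on the measure: the bond orders are of Wiberg's kind, in the IAO basis and the charges are IAO charges, at B3LYP-D3(BJ)/def2-SVP. For the old bond, C7-C9 has covered 65% of the way to its product bond order at the transition state. For the new one, C2-C6 has covered 32% of the way to its product bond order. I note that on average the two forming and breaking bonds stand at 49% of their change in bond order. That brings me to the position of the saddle point, where the blind forecast that the transition state would be early does not hold: this is a central transition state.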